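Look at `CC(C)C[C:3]1=[CH:4][CH:7]=[CH:6][CH2:1][S:9]1>>CC(C)C[C:3](/[CH:4]=[CH:7]\[CH:6]=[CH2:1])=[S:9]` and ask what sits at the reacting atoms. C3 carries an isobutyl group, is bonded to S9 and stands double-bonded to C4. C1 is a ring methylene with two hydrogens, lying between S9 and C6. The step drawn here, read from left to right, is a six-electron ring opening of a 2H-thiopyran, in which the bond from sulfur to the saturated ring carbon breaks, to an open-chain thiocarbonyl compound with a cis middle double bond. How large is the ring of the reactant? Count round it and you reach six atoms, with another double bond at C6-C7 and a single bond at C7-C4. Which bonds change? S9-C1 breaks. S9-C3 rises to a double bond, and C4-C3 drops to a single bond. C7-C4 rises to a double bond, C6-C7 drops to a single bond, and C1-C6 rises to a double bond. What do you find at the two ends of the open chain? C1 is a methylene end, double-bonded to C6, and S9 is a terminal thiocarbonyl sulfur on C3, which also bears the isobutyl group and C4. Barriers from the reactant at its lowest located minimum, in electronic energy, in the gas phase, on geometries optimised at B3LYP-D3(BJ)/def2-SVP. +7.4 kcal/mol: by so much this step's barrier moves from B3LYP-D3(BJ)/def2-SVP, 25.9 kcal/mol, to ωB97M-V/def2-TZVP, 33.3 kcal/mol. Among the 290 steps of its class computed alike the median move is +8.0 kcal/mol; between +7.2 kcal/mol and +8.5 kcal/mol lie eight of ten: this step lies inside that span. The class's median added to the barrier at B3LYP-D3(BJ)/def2-SVP estimates the barrier at ωB97M-V/def2-TZVP for a next step computed alike, 0.8 kcal/mol being the allowance: eight of ten or more of the counted steps lay inside. On this step itself the barrier at B3LYP-D3(BJ)/def2-SVP lies 7.4 kcal/mol from the one at ωB97M-V/def2-TZVP; the median added brings it to 33.9 kcal/mol, 0.6 kcal/mol away: within the allowance. The 290 steps counted include this step.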